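In `[H]/[N:3]=[CH:2]\O.C[C:6](=O)[OH:5]>>C[C:6](=O)[NH:3][CH:2](O)[OH:5]` the bonds to be made are N3-C6 and C2-O5, and the bond to be broken is C6-O5. The steps classed with this one are steps that start from two molecules, taken from a public data set and computed anew; they share one pattern of bonds with it: a carbon-nitrogen bond forms, a carbon-oxygen bond forms, a carbon-oxygen bond breaks and a carbon-nitrogen double bond becomes a single bond. The class takes in which changing bonds share an atom and leaves out all else in a structure; in size the members go up to 10 non-hydrogen atoms. One molecule is formimidic acid: N3 carries one hydrogen and a double bond to C2, and C2 carries one hydrogen and a hydroxyl group. The other molecule is acetic acid: C6 carries a methyl group, a doubly bonded oxygen and the hydroxyl oxygen O5, and O5 carries one hydrogen. Neither molecule has a ring or a formal charge. The new bond N3-C6 joins the nitrogen of formimidic acid to the carbonyl carbon of acetic acid. The new bond C2-O5 joins the carbon of formimidic acid to the hydroxyl oxygen of acetic acid. Within acetic acid C6-O5 breaks, and within formimidic acid C2-N3 drops to a single bond. The hydroxyl oxygen O5 thus passes from C6 to C2 with its hydrogen. At the saddle point the reacting atoms N3, C2, O5 and C6 form a ring of four atoms. In the product, `C[C:6](=O)[NH:3][CH:2](O)[OH:5]`, N3 is an amide nitrogen bearing the acetyl group, C2 and one hydrogen, and C2 bears N3, two hydroxyl groups and one hydrogen. The two barriers are taken from the separated molecules; one level serves throughout, B3LYP-D3(BJ)/def2-SVP, for geometries and harmonic frequencies too; free energies are for ideal gases at 1 atm each, 298.15 K; in this class two molecules meet at the saddle point. A free energy of activation holds more than the electronic barrier: the changes in zero-point energy and thermal enthalpy, and the entropy change times minus the temperature. For this step the calculation gives 44.7 kcal/mol in electronic energy and 58.0 kcal/mol in free energy: its correction is +13.3 kcal/mol. +13.4 kcal/mol is the entropy term by itself: where two molecules moved and turned freely, one unit does so at the saddle point, and the rest has become vibration. In the 65 steps counted for this class the median correction is +12.3 kcal/mol, four in five from +10.7 kcal/mol to +14.0 kcal/mol; this step's correction lies inside that range. With only the electronic barrier of a further step in hand: add 12.3 kcal/mol, keep 1.7 kcal/mol as margin; at least four of five counted steps lay inside. Here: 57.0 kcal/mol by the sum, 58.0 kcal/mol by the calculation: 1.0 kcal/mol apart, inside the margin.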